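Both esters are acetates: `C[C:1](=[O:2])[O:4][CH2:3][CH2:8]CCl`, the 3-chloropropyl member, and `C=C[CH2:8][CH2:3][O:4][C:1](C)=[O:2]`, the but-3-enyl member. As drawn, each has the acetyl carbon C1 with its carbonyl oxygen O2 and its ester oxygen O4, then a methylene carbon C3 on O4, then C8 carrying the hydrogen H8. At the transition state the reacting atoms form a ring of six atoms: H8-O2 forms, H8-C8 breaks and C3-O4 breaks. C8-C3 rises to a double bond, O4-C1 rises to a double bond, and C1-O2 drops to a single bond. The step hands over acetic acid, `CC(=O)O`, and an alkene: `C=CCCl` from the 3-chloropropyl member, the diene `C=CC=C` from the but-3-enyl member.

The one change sits on C8, an atom that loses a bond: a chloromethyl group in the 3-chloropropyl member, a vinyl group in the but-3-enyl member.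

From the structures the forecaster reasoned that the vinyl group would conjugate with the double bond developing between C8 and C3 and would pass part of the diene's stabilisation to the transition state. It expected the allylic H8-C8 bond to stretch easily as well. The chloromethyl group was thought to offer no such conjugative help and to destabilise the transition state slightly. The forecaster concluded that the but-3-enyl ester would have the clearly lower barrier, and it guessed a size for the gap.

Unless something else is named, an energy here is an electronic energy at ωB97M-V/def2-TZVP on geometries from B3LYP-D3(BJ)/def2-SVP in the gas phase, and a barrier is counted from the reactant at its lowest located minimum. The blind forecast that the but-3-enyl member would have the lower barrier holds: the barrier in electronic energy above the reactant at its lowest located minimum at ωB97M-V/def2-TZVP//B3LYP-D3(BJ)/def2-SVP in the gas phase for the but-3-enyl member, 49.9 kcal/mol, is lower than that for the 3-chloropropyl member, 52.2 kcal/mol. On the size of the difference, the blind forecast of 4.0 kcal/mol for the gap by which the but-3-enyl member would lie below the other, both barriers taken in electronic energy above the reactant at its lowest located minimum at ωB97M-V/def2-TZVP//B3LYP-D3(BJ)/def2-SVP in the gas phase, came out 1.7 kcal/mol too large, which counts as a hit. Set side by side, the barrier in electronic energy above the reactant at its lowest located minimum at ωB97M-V/def2-TZVP//B3LYP-D3(BJ)/def2-SVP in the gas phase of the but-3-enyl member lies 2.3 kcal/mol below that of the 3-chloropropyl member.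

Now the transition state of each member. The group stands on C8. The next bond to ask about is H8-C8. The optimised structures have H8-C8 measuring 1.39 Å at the transition state of the 3-chloropropyl member and H8-C8 measuring 1.36 Å at the transition state of the but-3-enyl member. The hydrogen's new partner, O2, comes next: H8-O2 at the transition state of the but-3-enyl member, 1.27 Å, is longer than that bond at the transition state of the 3-chloropropyl member, 1.23 Å. C3 sits next to C8. At that carbon, C3-O4 at the transition state of the 3-chloropropyl member, 1.93 Å, is longer than that bond at the transition state of the but-3-enyl member, 1.89 Å.

Bond orders are Wiberg bond orders in the IAO basis, at B3LYP-D3(BJ)/def2-SVP. How far has each bond come on that count? H8-C8 and C3-O4 are about equally far along at the transition state of the 3-chloropropyl member, and C3-O4 and H8-O2 are about equally far along at the transition state of the 3-chloropropyl member. C3-O4 and H8-O2 are about equally far along at the transition state of the but-3-enyl member. Across the pair, the two members are about the same in the mean share of their change in bond order that the three forming and breaking bonds have made and the synchronicity, all at the transition state, and the transition state is central in both members.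

The step ends at the separated products: the reaction energy in electronic energy between the separate, relaxed molecules of the two sides at ωB97M-V/def2-TZVP//B3LYP-D3(BJ)/def2-SVP in the gas phase for the but-3-enyl member, 14.0 kcal/mol, is lower than that for the 3-chloropropyl member, 18.9 kcal/mol. One further pair of barriers remains: the barrier in electronic energy above the reactant at its lowest located minimum at B3LYP-D3(BJ)/def2-SVP in the gas phase for the 3-chloropropyl member, 48.5 kcal/mol, is higher than that for the but-3-enyl member, 45.3 kcal/mol.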